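Take this step the way the forecaster took it, with nothing in front of you but the drawing: `C[CH:4]=[N+:7]=[N-:9].C[C:8](C)=[CH:5]C1OCCO1>>C[C@H:4]1[N:7]=[N:9][C:8](C)(C)[C@@H:5]1C1OCCO1`. The forecaster thought of C4 and N9 as the two ends of a dipole that would add across C5-C8.

The step drawn here, read from left to right, is a 1,3-dipolar cycloaddition of a diazo compound to an alkene.

Partner A is `C[CH:4]=[N+:7]=[N-:9]`, which bears C4, N7 and N9, and partner B is `C[C:8](C)=[CH:5]C1OCCO1`, which bears C5 and C8. Now read the drawing with me. C4-C5 and N9-C8 form, C4-N7 and C5-C8 each drop to a single bond, and a five-membered ring closes. C5 carries one hydrogen and a five-membered ring with two oxygens, while C8 carries two methyl groups.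

What would you guess for the two new bonds? The forecaster reasoned that C4 would be the nucleophilic end of the dipole and would pair with C5. It expected C4-C5 to be the shorter of the two bonds at the saddle point. The forecaster argued that the two methyl groups on C8 and the softer nitrogen end would keep N9-C8 the longer one. The forecaster concluded that both bonds would still be stretched there, and that the transition state would be early.

And how high should the climb be? The forecaster expected an added cost from the two methyl groups on C8. The forecaster judged that the ring with two oxygens would activate the alkene only mildly. It also expected a free-energy penalty for bringing two molecules into one ordered arrangement.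

Now open the calculation, and begin with the lengths. The optimised structure has C4-C5 measuring 2.27 Å at the transition state. The forecast of 2.20 Å for C4-C5 came out 0.07 Å too short, which counts as a hit. What about the other new bond? The computed geometry shows N9-C8 measuring 2.31 Å. The forecast of 2.45 Å for N9-C8 came out 0.14 Å too long, which counts as a hit. For scale, set beside these C4-C5 measuring 1.53 Å at the product end of the path and N9-C8 measuring 1.50 Å.

How far have the bonds come? By bond order is meant the Wiberg bond order in the IAO basis, by charge the IAO charge, at B3LYP-D3(BJ)/def2-SVP. You can read off C4-C5 with a bond order of 0.31 at the transition state and N9-C8 with a bond order of 0.27. The bonds of the two partners stand beside them, with C4-N7 with a bond order of 1.30, C5-C8 with a bond order of 1.54 and N7-N9 with a bond order of 2.25. Put as progress, C4-C5 stands at 32% of its change in bond order, and N9-C8 stands at 28% of its change in bond order. The two forming bonds have made 30% of their change in bond order on average. The blind forecast that the transition state would be early holds: this is an early transition state.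

What does it cost to reach this geometry? Energies are given in free energy (harmonic, 1 atm) at ωB97M-V/def2-TZVP//B3LYP-D3(BJ)/def2-SVP in the gas phase and a barrier is counted from the separated molecules, unless something else is named. Look at the two partners one at a time: the electronic distortion energy of partner B at B3LYP-D3(BJ)/def2-SVP in the gas phase, 7.6 kcal/mol, is smaller than that of partner A, 17.9 kcal/mol. The balance comes next: the 17.9 kcal/mol of electronic energy to distort partner A, the 7.6 kcal/mol of electronic energy to distort partner B and the electronic interaction energy of -17.2 kcal/mol between them add up to the barrier of 8.3 kcal/mol in electronic energy above the separated molecules at B3LYP-D3(BJ)/def2-SVP in the gas phase.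

Where does the step end? The two sides are separated by a -25.4 kcal/mol reaction energy at ωB97M-V/def2-TZVP//B3LYP-D3(BJ)/def2-SVP in the gas phase, in free energy (harmonic, 1 atm), between the separate, relaxed molecules of the two sides.

Last comes the climb itself, and you can follow it across the methods. Keeping the structures of the saddle point and of the minima on both sides as B3LYP-D3(BJ)/def2-SVP gave them, the barrier in free energy (harmonic, 1 atm) above the separated molecules in the gas phase is 23.4 kcal/mol at B3LYP-D3(BJ)/def2-SVP, 29.3 kcal/mol at M06-2X/def2-TZVP, 26.4 kcal/mol at PBE0-D3(BJ)/def2-TZVP, 27.9 kcal/mol at ωB97X-D/6-311+G(d,p) and 27.7 kcal/mol at ωB97M-V/def2-TZVP. The blind forecast of 28.0 kcal/mol for the barrier in free energy (harmonic, 1 atm) above the separated molecules at ωB97M-V/def2-TZVP//B3LYP-D3(BJ)/def2-SVP in the gas phase came out 0.3 kcal/mol too high, which counts as a hit.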